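Question: in the reaction `C[S-:2].C[CH2:6][Br:9]>>C[S:2][CH2:6]C.[Br-:9]`, how do the orders of the bonds that form or break and the charges on the labelled atoms develop along the path?

The two starting molecules are a methanethiolate anion, a sulfur atom with a formal negative charge and one methyl group, and bromoethane, a methyl group joined to a methylene carbon that carries bromine. On the product side stand ethyl methyl sulfide, in which sulfur links a methyl group and an ethyl group, and a free bromide anion. One bond forms, S2-C6, and one bond breaks, C6-Br9. For the sulfur anion and the bromoalkane, and for the sulfide and the bromide, each end of the path is one complex in which the molecules lie side by side.

Reactant end of the path, transition state, product end: in that order, the Wiberg orders (IAO basis, at B3LYP-D3(BJ)/ma-def2-SVP (with p functions on hydrogen)) of the bonds that change: S2-C6 0.02, 0.31, 0.99; C6-Br9 0.94, 0.53, 0.00.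

A synchronicity of 1 would mean that the bonds that form or break (S2-C6 and C6-Br9) have all gone through the same share of their change in bond order at the transition state; it is 0.81.

Atom by atom, the IAO charge, at B3LYP-D3(BJ)/ma-def2-SVP (with p functions on hydrogen), in e at these three places: S2 -0.89, -0.66, 0.01; C6 -0.24, -0.13, -0.31; Br9 -0.16, -0.56, -0.99.

C6 is the methylene carbon of the ethyl group; it keeps its methyl neighbour and its two hydrogen atoms throughout, is bonded to bromine on the left of the drawing and to sulfur on the right. In the calculation, of the three places it is at the transition state that C6 is most positive: 0.11 e beyond the reactant end of the path, 0.18 e beyond the product end.

Br9 is the bromine atom, drawn neutral on the methylene carbon of bromoethane and as a separate anion among the products. Along the climb, on the way to the transition state Br9 has become more negative by 0.40 e: the largest such shift among the labelled atoms.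

S2 is the sulfur atom of the thiolate, drawn with the formal negative charge at the start and neutral in the sulfide, with its methyl group attached on both sides of the arrow. For this atom the computed charges show that on the way to the transition state S2 has become more positive by 0.23 e: the largest such shift among the labelled atoms.

For the step in which the sulfur atom takes the place of bromine at the methylene carbon, the calculation gives a barrier of 10.2 kcal/mol in electronic energy above the separated molecules at ωB97M-V/def2-TZVP//B3LYP-D3(BJ)/ma-def2-SVP (with p functions on hydrogen) in a conductor-like polarizable continuum model of acetonitrile.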